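`N[c:6]1o[cH:7][c:5](N)[cH:9]1`

Let us start from what is drawn. Every member is a furan with an amino group on C5, and C7 and C9 each carry a hydrogen. The ring oxygen sits between C6 and C7. Here is the amino member as a whole reaction: `N[c:6]1o[cH:7][c:5](N)[cH:9]1>>N[C@@:6]12O[C@@H:7]1[C:5](N)=[CH:9]2`. The shared event is that C6-C7 forms, across the ring, between the two carbons that flank the oxygen. The five-membered ring is thereby divided into a three-membered ring holding the oxygen and a four-membered carbon ring. As drawn, C6-C9 drops to a single bond, C5-C9 rises to a double bond, and C5-C7 drops to a single bond. What remains is one double bond in the four-membered ring, with the amino group still on C5.

What varies is the group on C6, which is one end of the new bond and is also attached to the oxygen. We have `N[c:5]1[cH:7]o[c:6](N)[cH:9]1` with a second amino group there, `CC(C)(C)[c:6]1[cH:9][c:5](N)[cH:7]o1` with tert-butyl, `CC[c:6]1[cH:9][c:5](N)[cH:7]o1` with ethyl and `C[c:6]1[cH:9][c:5](N)[cH:7]o1` with methyl. As drawn they fall into two groups: one member binds C6 to nitrogen, three bind it to carbon. In each product C6 has four single bonds.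

Before we look at any number, here is what a forecaster made of the structures alone. The forecaster pictured C6 turning pyramidal and electron-deficient on the way up. It reasoned that a nitrogen lone pair directly on that carbon would donate into it, so the amino member should have the smallest barrier by a clear margin. Among the alkyl groups the forecaster expected size to decide. It thought that a large branched group would find relief as C6 leaves its trigonal arrangement, and that it would also support the electron-deficient centre best. The tert-butyl member should then come next, with ethyl expected just below methyl.

Now we need energies, and their convention comes with them: the level is ωB97M-V/def2-TZVP//B3LYP-D3(BJ)/def2-SVP in the gas phase and the energies are given in electronic energy, unless something else is named; a barrier is counted from the minimum at the reactant end of the path. On the ranking of the four, the blind forecast that the barriers would rise in the order the amino member, the tert-butyl member, the ethyl member and the methyl member holds as far as the calculation tells them apart: in rising order of the barrier in electronic energy above the minimum at the reactant end of the path at ωB97M-V/def2-TZVP//B3LYP-D3(BJ)/def2-SVP in the gas phase: the amino member, 75.1 kcal/mol; the ethyl member, 89.8 kcal/mol, and the tert-butyl member, 89.9 kcal/mol, and the methyl member, 90.2 kcal/mol, about the same. Across the four members the calculation gives a range of 15.1 kcal/mol between the lowest and the highest value of the barrier in electronic energy above the minimum at the reactant end of the path at ωB97M-V/def2-TZVP//B3LYP-D3(BJ)/def2-SVP in the gas phase in the series.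

Which other quantity separates the members? We take the reaction energy and go through the members. For the nitrogen-bearing case we get a reaction energy of 57.9 kcal/mol in electronic energy between the minima at the two ends of the path at ωB97M-V/def2-TZVP//B3LYP-D3(BJ)/def2-SVP in the gas phase for the amino member. Next to it stands a reaction energy of 56.0 kcal/mol in electronic energy between the minima at the two ends of the path at ωB97M-V/def2-TZVP//B3LYP-D3(BJ)/def2-SVP in the gas phase for the tert-butyl member. Then comes a reaction energy of 56.8 kcal/mol in electronic energy between the minima at the two ends of the path at ωB97M-V/def2-TZVP//B3LYP-D3(BJ)/def2-SVP in the gas phase for the ethyl member. The remaining alkyl case shows a reaction energy of 57.0 kcal/mol in electronic energy between the minima at the two ends of the path at ωB97M-V/def2-TZVP//B3LYP-D3(BJ)/def2-SVP in the gas phase for the methyl member.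

How far apart are the two carbons at the saddle point? For the new bond the optimised structures say, in rising order of the length of C6-C7 at the transition state: the amino member, 1.81 Å; the ethyl member, 1.96 Å, and the methyl member, 1.96 Å, and the tert-butyl member, 1.96 Å, about the same.

Where on the path does each saddle point lie? For that we need a convention too: the bond orders are of Wiberg's kind, in the IAO basis, at B3LYP-D3(BJ)/def2-SVP. By that measure the transition state of the amino member is central, and the transition state of the methyl member is central. For the other two alkyl cases, the transition state of the tert-butyl member is early, and the transition state of the ethyl member is early.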